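In `C[C:5](=[CH2:1])[N-:3][N+:8]#[C:7]c1ccncc1` the methylene end C1 sits on C5, and C5 also carries a methyl group. At the far end of the chain, C7 carries a pyridine ring, bound through the ring carbon opposite the ring nitrogen. Between them stand N3, with the formal negative charge, and N8, with the formal positive one.

The drawn product is `C[C:5]1=[N:3][N:8]=[C:7](c2ccncc2)[CH2:1]1`. Its new ring has five atoms. C7-C1 forms. C5-C1 drops to a single bond, N3-C5 rises to a double bond and C7-N8 drops from triple to double, in the same step. As drawn, from left to right, this step is a 1,5-electrocyclisation of an N-vinyl nitrile imine.

How high is the barrier of this step? A barrier needs a convention before it can carry a number. Unless the sentence names something else, read every energy as electronic energy at ωB97M-V/def2-TZVP on geometries from B3LYP-D3(BJ)/def2-SVP in the gas phase and every barrier as measured from the reactant at its lowest located minimum. For the step as drawn, the calculation arrives at a barrier that comes to 14.1 kcal/mol in electronic energy above the reactant at its lowest located minimum at ωB97M-V/def2-TZVP//B3LYP-D3(BJ)/def2-SVP in the gas phase.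

Does that number stay put when the kind of energy changes? The bare electronic energy is only the starting point of the series. Adding zero-point energy, the step has a barrier that comes to 13.3 kcal/mol in electronic energy with zero-point energy above the reactant at its lowest located minimum at ωB97M-V/def2-TZVP//B3LYP-D3(BJ)/def2-SVP in the gas phase. Enthalpy comes next, with a barrier that comes to 12.7 kcal/mol in enthalpy above the reactant at its lowest located minimum at ωB97M-V/def2-TZVP//B3LYP-D3(BJ)/def2-SVP in the gas phase.

The next quantity is the one that enters the rate constant of a step: the gap between saddle point and reactant with the thermal motion of both counted in at a given temperature. Here the computed value is a barrier that comes to 14.5 kcal/mol in free energy (harmonic, 1 atm) above the reactant at its lowest located minimum at ωB97M-V/def2-TZVP//B3LYP-D3(BJ)/def2-SVP in the gas phase. With the standard state changed, the step has a barrier that comes to 14.5 kcal/mol in free energy (harmonic, 1 M) above the reactant at its lowest located minimum at ωB97M-V/def2-TZVP//B3LYP-D3(BJ)/def2-SVP in the gas phase. Treating the low modes in the other way brings a barrier that comes to 14.0 kcal/mol in free energy (low modes after Grimme, 1 atm) above the reactant at its lowest located minimum at ωB97M-V/def2-TZVP//B3LYP-D3(BJ)/def2-SVP in the gas phase. That treatment, on the other standard state, brings a barrier that comes to 14.0 kcal/mol in free energy (low modes after Grimme, 1 M) above the reactant at its lowest located minimum at ωB97M-V/def2-TZVP//B3LYP-D3(BJ)/def2-SVP in the gas phase.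

What do other levels of theory make of the very same structures? With the saddle point and the minima on both sides kept as optimised at B3LYP-D3(BJ)/def2-SVP, the barrier in electronic energy above the reactant at its lowest located minimum in the gas phase comes to 17.9 kcal/mol at B3LYP-D3(BJ)/def2-SVP, 17.4 kcal/mol at M06-2X/6-311+G(d,p), 17.2 kcal/mol at M06-2X/6-31G(d), 17.5 kcal/mol at ωB97X-D/def2-SVP and 14.1 kcal/mol at ωB97M-V/def2-TZVP.

Each of these can also be set against the level of the geometries. Taking them one at a time, from B3LYP-D3(BJ)/def2-SVP to M06-2X/6-31G(d)//B3LYP-D3(BJ)/def2-SVP the barrier, counted from the reactant at its lowest located minimum, moves by 0.7 kcal/mol: the two values count as about the same; both barriers are in electronic energy in the gas phase. Next in the series, from B3LYP-D3(BJ)/def2-SVP to M06-2X/6-311+G(d,p)//B3LYP-D3(BJ)/def2-SVP the barrier, counted from the reactant at its lowest located minimum, moves by 0.5 kcal/mol: the two values count as about the same; both barriers are in electronic energy in the gas phase. The third comparison is this: from B3LYP-D3(BJ)/def2-SVP to ωB97X-D/def2-SVP//B3LYP-D3(BJ)/def2-SVP the barrier, counted from the reactant at its lowest located minimum, moves by 0.4 kcal/mol: the two values count as about the same; both barriers are in electronic energy in the gas phase.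

Where does the step lead? The step shows a -40.3 kcal/mol reaction energy in electronic energy between the minima at the two ends of the path at B3LYP-D3(BJ)/def2-SVP in the gas phase. It also shows a -52.1 kcal/mol reaction energy in electronic energy between the minima at the two ends of the path at ωB97M-V/def2-TZVP//B3LYP-D3(BJ)/def2-SVP in the gas phase.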